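`C[Si](C)(C)O/[CH:7]=[CH:5]/[O:1][CH2:8]/[CH:4]=[CH:3]/C`

A trimethylsilyloxy group sits on C7 and a methyl group on C3 in `C[Si](C)(C)O/[CH:7]=[CH:5]/[O:1][CH2:8]/[CH:4]=[CH:3]/C>>C[Si](C)(C)O[C@H:7]([C@H:3](C)[CH:4]=[CH2:8])[CH:5]=[O:1]`. C7 is double-bonded to C5, C5 carries O1, O1 links through C8 to C4, and C4 is double-bonded to C3. The step drawn here, read from left to right, is a Claisen-type [3,3]-sigmatropic rearrangement of an allyl vinyl or allyl aryl ether, sulfide or amine. C7-C3 forms and O1-C8 breaks; C5-O1 rises to a double bond, C7-C5 drops to a single bond, C8-C4 rises to a double bond and C4-C3 drops to a single bond. The ring of the transition state holds six atoms, C7, C5, O1, C8, C4 and C3, and its shape is a boat.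

The forecaster reasoned that the silyloxy group on C7 should lower the barrier below that of the unsubstituted parent. It reasoned, mistakenly, that the group should stabilise positive character developing on the allyl part as the carbon-oxygen bond loosens; the group sits on the vinyl ether part and is not conjugated with the allyl part. The forecaster expected a penalty for the boat over the chair path because the two fragments would lie eclipsed and the methyl and silyloxy groups would come into closer contact. The forecaster reasoned that the strong carbonyl at C5-O1 should take the reaction downhill. Lost enol ether conjugation and the two new stereocentres should give some of that back.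

Turning to energies, what follows is electronic energy at ωB97M-V/def2-TZVP on geometries from B3LYP-D3(BJ)/def2-SVP in the gas phase, with each barrier counted from the reactant at its lowest located minimum, wherever nothing else is named. The calculation places the saddle point at a barrier of 33.2 kcal/mol above the reactant at its lowest located minimum, in electronic energy at ωB97M-V/def2-TZVP//B3LYP-D3(BJ)/def2-SVP in the gas phase. On this height, the blind forecast of 31.0 kcal/mol for the barrier in electronic energy above the reactant at its lowest located minimum at ωB97M-V/def2-TZVP//B3LYP-D3(BJ)/def2-SVP in the gas phase turned out 2.2 kcal/mol too low.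

The same saddle point carries other numbers once the kind of energy changes. Next in the sequence comes a barrier of 31.5 kcal/mol above the reactant at its lowest located minimum, in electronic energy with zero-point energy at ωB97M-V/def2-TZVP//B3LYP-D3(BJ)/def2-SVP in the gas phase. The step then shows a barrier of 31.2 kcal/mol above the reactant at its lowest located minimum, in enthalpy at ωB97M-V/def2-TZVP//B3LYP-D3(BJ)/def2-SVP in the gas phase. The harmonic treatment yields a barrier of 33.0 kcal/mol above the reactant at its lowest located minimum, in free energy (harmonic, 1 atm) at ωB97M-V/def2-TZVP//B3LYP-D3(BJ)/def2-SVP in the gas phase. Treating the low modes after Grimme brings a barrier of 32.3 kcal/mol above the reactant at its lowest located minimum, in free energy (low modes after Grimme, 1 atm) at ωB97M-V/def2-TZVP//B3LYP-D3(BJ)/def2-SVP in the gas phase. The standard state of a free energy for a dissolved species is the fixed concentration at which that free energy is quoted. On this footing the harmonic treatment yields a barrier of 33.0 kcal/mol above the reactant at its lowest located minimum, in free energy (harmonic, 1 M) at ωB97M-V/def2-TZVP//B3LYP-D3(BJ)/def2-SVP in the gas phase. The low-mode treatment comes to a barrier of 32.3 kcal/mol above the reactant at its lowest located minimum, in free energy (low modes after Grimme, 1 M) at ωB97M-V/def2-TZVP//B3LYP-D3(BJ)/def2-SVP in the gas phase.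

The geometries can stay while the method changes: on the geometries optimised at B3LYP-D3(BJ)/def2-SVP, the saddle point's and those of the minima on both sides, the barrier in electronic energy above the reactant at its lowest located minimum in the gas phase comes to 23.9 kcal/mol at B3LYP-D3(BJ)/def2-SVP, 28.1 kcal/mol at B3LYP/6-31G(d), 34.3 kcal/mol at M06-2X/def2-TZVP, 28.0 kcal/mol at PBE0-D3(BJ)/def2-SVP and 33.2 kcal/mol at ωB97M-V/def2-TZVP. Taken level by level, going from B3LYP-D3(BJ)/def2-SVP to B3LYP/6-31G(d)//B3LYP-D3(BJ)/def2-SVP, in electronic energy in the gas phase, raises the barrier, counted from the reactant at its lowest located minimum, by 4.2 kcal/mol. In the same way, going from B3LYP-D3(BJ)/def2-SVP to PBE0-D3(BJ)/def2-SVP//B3LYP-D3(BJ)/def2-SVP, in electronic energy in the gas phase, raises the barrier, counted from the reactant at its lowest located minimum, by 4.1 kcal/mol. Likewise, going from B3LYP-D3(BJ)/def2-SVP to M06-2X/def2-TZVP//B3LYP-D3(BJ)/def2-SVP, in electronic energy in the gas phase, raises the barrier, counted from the reactant at its lowest located minimum, by 10.4 kcal/mol.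

The step has a reaction energy of -19.1 kcal/mol between the minima at the two ends of the path, in electronic energy at ωB97M-V/def2-TZVP//B3LYP-D3(BJ)/def2-SVP in the gas phase. It also has a reaction energy of -16.8 kcal/mol between the minima at the two ends of the path, in electronic energy at B3LYP-D3(BJ)/def2-SVP in the gas phase. The rearrangement has a reaction energy of -18.3 kcal/mol between the reactant and the product, each at its lowest located minimum, in electronic energy at ωB97M-V/def2-TZVP//B3LYP-D3(BJ)/def2-SVP in the gas phase. The blind forecast of -17.0 kcal/mol for the reaction energy in electronic energy between the reactant and the product, each at its lowest located minimum at ωB97M-V/def2-TZVP//B3LYP-D3(BJ)/def2-SVP in the gas phase turned out 1.3 kcal/mol too high, which counts as a hit.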